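`CN(C)C(=O)C[CH2:8][C:1](=O)[N:3]=[N+:9]=[N-:5]>>CN(C)C(=O)C[CH2:8][N:3]=[C:1]=O.[N:9]#[N:5]`

`C[Si](C)(C)OC[CH2:8][C:1](=O)[N:3]=[N+:9]=[N-:5]>>C[Si](C)(C)OC[CH2:8][N:3]=[C:1]=O.[N:9]#[N:5]`

As drawn, from left to right, either reaction is a Curtius rearrangement.

One group is swapped between these two structures: the dimethylcarbamoyl member carries a dimethylcarbamoyl group where the trimethylsiloxy member carries a trimethylsiloxy group. Everything else in the drawing is shared. Each molecule is an acyl azide on a short carbon chain. The carbonyl carbon C1 holds its oxygen, the chain carbon C8 and the azide, which runs N3, N9, N5. In both reactions C8-N3 forms, C8-C1 breaks and N3-N9 breaks, so C8 passes from C1 over to N3. C1-N3 rises to a double bond, and N9-N5 to a triple bond. The swapped group stands on none of these atoms. It hangs on the unlabelled methylene carbon next to C8, one carbon removed from the atoms that change their bonds. In the dimethylcarbamoyl member, that methylene carbon bears a carbonyl carbon with its own oxygen and a nitrogen with two methyl groups. In the trimethylsiloxy member, it bears an oxygen joined to a silicon with three methyl groups. Each reaction gives two products: an isocyanate, in which C1 stands between N3 and its oxygen, and nitrogen gas, made up of N9 and N5.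

Each structure is the one optimised in the gas phase, with the solvent model added by a single-point calculation; the barriers are given in electronic energy, all of them at B3LYP-D3(BJ)/def2-SVP; which barrier is the lower is said only for gaps over 1.0 kcal/mol; a barrier means, for both members, the height above the reactant at its lowest located minimum.

The dimethylcarbamoyl member comes to a barrier of 38.7 kcal/mol in the gas phase, the trimethylsiloxy member to one of 35.2 kcal/mol: the two lie 3.5 kcal/mol apart, and the trimethylsiloxy member has the lower barrier.

In a conductor-like polarizable continuum model of toluene the barrier is 38.4 kcal/mol for the dimethylcarbamoyl member and 34.6 kcal/mol for the trimethylsiloxy member; the gap is 3.8 kcal/mol, and the lower barrier is the trimethylsiloxy member's.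

Going from the gas phase to the conductor-like model of toluene, the barrier of the dimethylcarbamoyl member moves by -0.3 kcal/mol, that of the trimethylsiloxy member by -0.6 kcal/mol; with its sign, as the trimethylsiloxy member's barrier less the dimethylcarbamoyl member's, the gap reads -3.5 kcal/mol and then -3.8 kcal/mol: a move of 0.3 kcal/mol.

For the 238 pairs counted in this class, which 183 reactions make up, 0.8 kcal/mol is the median size of a barrier's move and 0.1 kcal/mol that of a gap's; eight of ten gaps move by 0.3 kcal/mol or less; 100 of the pairs have a gap that is called in the gas phase: in the conductor-like model of toluene the order is kept in 91 of these, turned round in none and too close to call in 9; this pair is among those counted.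

When a further pair of the class is taken up, carry the gap over from the gas phase to the conductor-like model of toluene unchanged and allow 0.3 kcal/mol, which covers eight cases of ten; against a gap's 0.1 kcal/mol, a barrier's own median move is 0.8 kcal/mol: twice as much or more; these numbers are on the change of medium alone, not on how true the continuum model is.

Worked on this pair: a move of 0.3 kcal/mol, within the allowance of 0.3 kcal/mol; and the order stands: the lower barrier is the trimethylsiloxy member's in the gas phase and in the conductor-like model of toluene.

How often such an estimate holds was counted on some computed cases of the class; for further cases it may hold less often.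

With the geometries unchanged, a better level, ωB97M-V/def2-TZVP, gives gas-phase barriers of 30.2 kcal/mol for the dimethylcarbamoyl member and 26.9 kcal/mol for the trimethylsiloxy member.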